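`O=[S@:2](c1ccc(Cl)cc1)[O:1][CH2:8][C:5]#[CH:4]`

On S2 of the reactant `O=[S@:2](c1ccc(Cl)cc1)[O:1][CH2:8][C:5]#[CH:4]` sit three groups: an aryl ring with chlorine para to the sulfur, an unlabelled oxygen joined by a double bond, and O1 joined by a single bond. O1 in turn carries the methylene carbon C8, which is bonded to C5, and C5 shares a triple bond with the terminal carbon C4, the bearer of one hydrogen. The product is `O=[S@@:2](c1ccc(Cl)cc1)([CH:4]=[C:5]=[CH2:8])=[O:1]`. As drawn, from left to right, this step is a [2,3] rearrangement of a propargyl sulfinate to an allenyl sulfone. The new bond on the product side is C4-S2, which links the sulfur to the carbon at the far end of the reactant's chain. C8-O1 is lost, and O1 is then bonded to S2 alone. O1-S2 rises to a double bond, and S2 in the product bears two doubly bonded oxygens, O1 and the unlabelled one, beside the aryl ring and C4. C5-C8 rises to a double bond. C4-C5, a triple bond in the reactant, is a double bond in the product. C5 carries no hydrogen and stands between the two double bonds of the allene. C4 holds one hydrogen and the sulfur, and C8 ends the chain as a methylene group with two hydrogens. The geometries come from B3LYP-D3(BJ)/def2-SVP and stay the same at both levels; the comparison is of electronic energies in the gas phase; a reaction energy is the difference between the reactant and the product, each at its lowest located minimum. This step's reaction energy reads -1.9 kcal/mol at B3LYP-D3(BJ)/def2-SVP and -16.3 kcal/mol at B3LYP-D3(BJ)/def2-TZVP, a shift of -14.4 kcal/mol. In this class, with 78 steps counted, the median shift is -14.3 kcal/mol and eight of ten fall between -15.3 kcal/mol and -13.1 kcal/mol; among those counted, this step lies inside that span. With a further step of this class in hand, its reaction energy at B3LYP-D3(BJ)/def2-SVP less 14.3 kcal/mol stands for the one at B3LYP-D3(BJ)/def2-TZVP, give or take 1.2 kcal/mol, as far as that span reaches from the median; such a margin covers the move from one level to the other and says nothing of the error left at the second. Worked on this step, -1.9 kcal/mol less 14.3 kcal/mol makes -16.2 kcal/mol; at B3LYP-D3(BJ)/def2-TZVP the calculation gives -16.3 kcal/mol, a gap of 0.1 kcal/mol, inside the margin.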